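Six atoms make up the ring in which the bonds change at the saddle point of `CS[C:2](=[S:1])[O:9][C@@H:6](CC(C)C)[CH3:8]>>CS[C:2]([SH:1])=[O:9].CC(C)C[CH:6]=[CH2:8]`. As drawn, from left to right, this step is a Chugaev elimination. In that ring the atoms stand in the order S1, C2, O9, C6, C8, H8, with H8 closing back onto S1.

The left side holds one molecule, `CS[C:2](=[S:1])[O:9][C@H:6]([CH3:8])CC(C)C`, with no formal charge. C2 carries three partners: S1 by a double bond, a methylthio group by a single bond to its sulfur, and O9 by a single bond. S1 is bonded to C2 alone. O9 links C2 to C6. As drawn, C6 is a stereocentre with four different partners: O9, one hydrogen, an isobutyl group and C8. C8 is a methyl carbon, and H8 is one of its three hydrogens.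

Six bonds change between the named atoms. H8-S1 forms. H8-C8 breaks. C6-O9 breaks. C8-C6 rises to a double bond. O9-C2 rises to a double bond. C2-S1 drops to a single bond. One bond thus forms, two break, and three change their order. No bond inside the methylthio group or the isobutyl group is among them.

The right side holds two molecules, neither with a formal charge. In `CS[C:2](=[O:9])[SH:1]`, C2 has its new double bond to O9, and S1 now bears the former H8. In `[CH2:8]=[CH:6]CC(C)C`, the new double bond joins C6 and C8: C6 bears the isobutyl group and one hydrogen and is no longer a stereocentre, and C8 is a methylene end with two hydrogens.

B3LYP-D3(BJ)/def2-SVP, gas phase, for energies, geometries and harmonic frequencies alike; in this class one molecule passes through the saddle point, and both barriers count from the reactant at its lowest located minimum. Zero-point energy is what a molecule's vibrations keep at absolute zero; a barrier takes in its change from starting point to saddle point. In electronic energy 37.3 kcal/mol, with zero-point energy 33.0 kcal/mol: this reaction's correction comes to -4.3 kcal/mol. Four in five of 109 counted reactions of the class show a correction from -5.2 kcal/mol to -3.6 kcal/mol, median -4.5 kcal/mol. What to try on a further reaction of the class: take off 4.5 kcal/mol, allow a margin of 0.9 kcal/mol; at least four cases in five stayed inside that. Here: 32.8 kcal/mol with the median correction, 33.0 kcal/mol by the calculation: 0.2 kcal/mol apart, inside the margin.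

How often such an estimate holds was counted on some computed cases of the class; for further cases it may hold less often.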